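`c1cc([C:7](c2ccncc2)=[O+:8][O-:5])ccn1.C[OH:2]>>C[O:2][C:7](c1ccncc1)(c1ccncc1)[O:8][OH:5]`

`c1cncc([C:7](c2cccnc2)=[O+:8][O-:5])c1.C[OH:2]>>C[O:2][C:7](c1cccnc1)(c1cccnc1)[O:8][OH:5]`

Taken from left to right as drawn, the one reaction is an addition of the O-H bond of a single water or alcohol molecule across a carbonyl oxide, computed in the gas phase and so is the other.

Both reactions use the same alcohol, methanol, with H2 on O2, and the same reacting unit: C7 doubly bonded to O8, with O5 on O8, a formal plus charge on O8 and a formal minus charge on O5. On the left-hand side of the 4-pyridyl member, this unit carries two 4-pyridyl groups on C7 and stands beside methanol. On the left-hand side of the 3-pyridyl member, it carries two 3-pyridyl groups on C7 and stands beside methanol. Each right-hand side is one neutral molecule, with the methoxy oxygen O2 on C7 and the former H2 on O5. In both members, the right-hand side has two bonds that the left-hand side lacks, C7-O2 and O5-H2. O2-H2 is lost, and C7-O8 drops to a single bond.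

The one change from member to member is the pyridyl group, present twice in each molecule. Each ring stands directly on C7, an atom whose bonds change, on both sides of the reaction. The difference lies further off, at the ring nitrogen. In the 4-pyridyl member, it stands opposite the ring carbon bonded to C7. In the 3-pyridyl member, one ring carbon separates it from that ring carbon.

Neither the level nor the medium changes: each number is a reaction energy at B3LYP-D3(BJ)/def2-SVP in the gas phase; the same structures, optimised at B3LYP-D3(BJ)/def2-SVP, are used for both kinds of energy, and the harmonic frequencies come from that level; a reaction energy is, for both members, the difference between the separate, relaxed molecules of the two sides, left-hand side subtracted from right-hand side; which member has the lower, that is the more negative, reaction energy is said only for differences above 1.0 kcal/mol; free energy is meant at 298.15 K, with each molecule as an ideal gas at 1 atm; both reactions join two molecules into one; the entropy lost with the free motion of two molecules enters only the free energy, with a plus sign.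

In electronic energy the 4-pyridyl member shows a reaction energy of -43.9 kcal/mol, the 3-pyridyl member one of -41.1 kcal/mol; the difference comes to 2.8 kcal/mol, and the lower value belongs to the 4-pyridyl member.

In free energy the reaction energy of the 4-pyridyl member is -29.7 kcal/mol and that of the 3-pyridyl member -27.0 kcal/mol: a difference of 2.7 kcal/mol, and the 4-pyridyl member lies lower.

Subtracting the 4-pyridyl member's reaction energy from the 3-pyridyl member's gives the energy of a formal exchange: the 3-pyridyl member's reaction forwards, the 4-pyridyl member's backwards.

On going from electronic energy to free energy the reaction energy of the 4-pyridyl member shifts by +14.2 kcal/mol, the one of the 3-pyridyl member by +14.1 kcal/mol; the difference between the two changes by 0.1 kcal/mol, from +2.8 kcal/mol to +2.7 kcal/mol.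

In this class, where 132 pairs of 95 reactions are counted, one reaction energy shifts by 15.4 kcal/mol and a pair's difference by 0.7 kcal/mol (median sizes); in eight pairs out of ten the difference changes by 1.6 kcal/mol at most; ranking is possible in electronic energy for 87 pairs: in free energy the ranking comes out the same in 79, opposite in 1, too close to call in 7; this pair is part of that count.

For a pair of the class that was not counted, take the difference as it stands in electronic energy and use that value in free energy: eight pairs out of ten stay within 1.6 kcal/mol; the ranking is kept in 79 of 87 ranked pairs; single reaction energies are shifted at least twice as much, 15.4 kcal/mol against 0.7 kcal/mol in the median; the accuracy of the harmonic treatment is not what these counts test.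

Carried over unchanged, this pair's difference would be off by 0.1 kcal/mol, within the 1.6 kcal/mol allowed; in electronic energy as in free energy, the lower reaction energy belongs to the 4-pyridyl member.

How often such an estimate holds was counted on some computed cases of the class; for further cases it may hold less often.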